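We begin at the carbonyl carbon and the nitrogen bonded to it, with the carbonyl oxygen beside them, and we put the pair of drawings on the board. Here is case A, `COc1cccc(-c2cc[c:7]([C:3](=[O:4])[N:5]([CH2:1][CH2:6]N)[CH2:2]c3ccc(NC(C)=O)cc3)cn2)c1`, and here is case B, `COC(=O)c1nc(C(C)(C)N[C:10](=O)[C:12]([N:11]([CH2:8]C)[CH2:9][CH3:13])=[O:14])nc(OC)c1OC(=O)c1ccccc1`. In each the step is a turn about the bond from carbon to nitrogen of a tertiary amide. In both drawings the nitrogen holds a pair of methylene carbons, and the carbonyl carbon holds a further carbon. The difference sits on those neighbours. In case A, C7 belongs to a pyridine ring, C1 starts an aminoethyl arm that ends in an amino group, and C2 starts a benzyl group whose ring carries an acetylamino group. In case B, C10 is a second carbonyl carbon, bonded to an amide nitrogen with a hydrogen on it, while C8 and C9 each start an ethyl group, with C13 at the end of the C9 arm. A neural network potential named OrbMol v2 provided both geometries and energies. We take case A first and keep our eye on O4 as the axis turns. The side of O4 of case A is held by C2 in the form it leaves and by C1 in the form it reaches. The torsion angle O4-C3-N5-C1 of case A goes from about 160° in the form it leaves to 65° at the saddle point and to about 5° in the form it reaches, and the torsion angle O4-C3-N5-C2 of case A moves from about 0° through -68° at the transition state to about -170°. At the saddle point both groups on N5 of case A lean toward O4, one on each face of the carbonyl plane. What happens to the axis bond and to the nitrogen at the top? C3-N5 of case A reads 1.43 Å in the transition state, against 1.37 Å in the form it leaves and 1.37 Å in the form it reaches, and the sum of the three bond angles at N5 of case A is 357° in the form it leaves, about 340° in the transition structure and 360° in the form it reaches. Now we check the other bonds at the carbonyl carbon. At the transition state C3-C7 of case A comes to 1.49 Å; it is 1.50 Å in the form it leaves and 1.50 Å in the form it reaches, and C3-O4 of case A reads 1.21 Å at the transition state, against 1.22 Å in the form it leaves and 1.22 Å in the form it reaches. Next we look at the groups around the axis, which stay in motion too. A turn about C7-C3 of case A comes with the motion, and N5-C1 of case A turns as well on the way. The torsion angle C3-N5-C1-C6 of case A reads 159° in the transition structure, against about 125° in the form it leaves and about 105° in the form it reaches. The zero is the starting minimum, in gas-phase electronic energy. The climb ends at a saddle point 14.9 kcal/mol above the start for case A. Each barrier comes from one starting conformer only. The end of case A lies 1.0 kcal/mol above the start, which leaves a barrier of 13.9 kcal/mol for the way back of case A. OrbMol v2 mimics ωB97M-V/def2-TZVPD. We turn to the pair of adjoining carbonyl groups in case B and now keep our eye on O14. C8 and C9 of case B trade places: C8 is on the side of O14 in the form it leaves, C9 in the form it reaches. The drawing makes C8 and C9 of case B equivalent: the two ends differ only in how the rest is folded. The dihedral angle O14-C12-N11-C8 of case B reads 66° in the transition structure, against about 5° in the form it leaves and about -170° in the form it reaches, and the dihedral angle O14-C12-N11-C9 of case B is about -165° in the form it leaves, -66° at the saddle point and about 0° in the form it reaches. At the saddle point C8 and C9 of case B straddle the carbonyl plane and lean toward O14. We ask the same thing of the axis bond and of the nitrogen here. C12-N11 of case B reads 1.41 Å in the transition state, against 1.34 Å in the form it leaves and 1.34 Å in the form it reaches, and the sum of the three bond angles at N11 of case B goes from 359° in the form it leaves to about 340° at the saddle point and to 359° in the form it reaches. C12-C10 of case B reads 1.55 Å at the saddle point, against 1.54 Å in the form it leaves and 1.54 Å in the form it reaches, and C12-O14 of case B reads 1.21 Å in the transition state, against 1.23 Å in the form it leaves and 1.23 Å in the form it reaches. The group joined through N11-C9 of case B turns as well, and at the transition state the torsion angle C8-N11-C9-C13 of case B comes to 168°; it is about -105° in the form it leaves and about 90° in the form it reaches. We then read off a barrier of 20.3 kcal/mol for case B. The end of case B lies at 0.1 kcal/mol against the start, which counts as level. Case B has the higher barrier, 5.4 kcal/mol above that of case A. We step back from the axis and scan the outer ends of the drawings: a methoxyphenyl group on the pyridine ring in case A, and a pyrimidine ring with ester groups, joined through a carbon with a pair of methyl groups, in case B. The molecules differ in more than the groups beside the axis. Last, we look again at the route we have drawn on the board. Each molecule has a single located saddle point here, and others may exist.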